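How far does the barrier of this ring opening depend on the calculation behind it, and what do I allow for on a next step of its class?

Start with the groups on the small ring, as they stand in the drawn reaction: `C[C:5]1=[CH:4][C@@H:8](C2OCCO2)[O:2]1>>C[C:5](/[CH:4]=[CH:8]/C1OCCO1)=[O:2]`. As drawn, from left to right, this step is a four-electron ring opening of a 2H-oxete.

The reactant has a ring of four atoms, one oxygen and three carbons. Going round it, O2 is bonded to C5, C5 is double-bonded to C4, C4 is bonded to C8, and C8 is bonded back to O2. C5 carries a methyl group. C4 carries one hydrogen. C8 is the saturated carbon of the ring and the stereocentre of the reactant: it bears one hydrogen and a dioxolane ring, attached through the carbon that stands between that ring's two oxygens. The dioxolane ring has five atoms, and none of its bonds changes in this step.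

Four bonds change, all among O2, C5, C4 and C8. O2-C8 breaks, and that opens the small ring. O2-C5 rises to a double bond. C4-C8 rises to a double bond. C5-C4 drops to a single bond.

The product, `C[C:5](=[O:2])/[CH:4]=[CH:8]/C1OCCO1`, is an open-chain ketone with a new double bond between C4 and C8, drawn trans. C5 now bears the carbonyl oxygen O2 beside its methyl group, and C8 bears its hydrogen and the dioxolane ring on that double bond.

Counted from the reactant at its lowest located minimum: electronic energies, gas phase, geometries from B3LYP-D3(BJ)/def2-SVP throughout. -2.4 kcal/mol: by so much this step's barrier moves from B3LYP-D3(BJ)/def2-SVP, 25.8 kcal/mol, to B3LYP-D3(BJ)/def2-TZVP, 23.4 kcal/mol. Over 206 steps of the class, computed alike, that change has a median of -1.8 kcal/mol; its middle eight tenths run from -2.4 kcal/mol to -1.3 kcal/mol: this step lies at the lower edge of that span. For a next step of this class computed alike: add the class's median to the barrier at B3LYP-D3(BJ)/def2-SVP and allow for 0.6 kcal/mol: so near the sum came to the barrier at B3LYP-D3(BJ)/def2-TZVP in eight of ten or more of these steps. Tried on this step: 24.0 kcal/mol expected, 23.4 kcal/mol found at B3LYP-D3(BJ)/def2-TZVP: off by 0.6 kcal/mol, inside the allowance.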